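A: Start with what the forecaster could see. It had the two drawn structures, `C#[C:4][C:2](=[O:3])[C:1](C)=[C:8](N)N` and `C#CC(N)(N)C(C)=C=O`, the list of bonds that change, and the method. It saw no energy, no distance and no bond order from the calculation.

B: And the drawing itself says what?

A: The ethynyl carbon C4 leaves the carbonyl carbon C2 and ends on C8, the carbon that bears the two amino groups. C8-C4 forms and C2-C4 breaks. C1, with its methyl group, lies between the two ends, so the reacting atoms C1, C2, C4 and C8 close a ring of four at the saddle point. On the product side C2 is the middle carbon of a ketene and C8 has four single bonds.

B: How did the forecaster get from there to a barrier?

A: The forecaster reasoned that a shift of carbon across a three-carbon frame would be intrinsically costly. It expected the ethynyl group to ease that cost by bonding partly to both ends at once. It also expected the polarisation between the amino end and the carbonyl end to help, so that the barrier should be high yet still moderated.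

B: And the look of the transition state?

A: The forecaster thought the step would cost energy overall, since the conjugated diamino enone would be traded for an aminal carbon and a ketene. From that it inferred that the saddle point should lie toward the product. The forming bond was therefore expected to be shorter than the breaking one.

B: Then the geometry comes next. What of the new bond?

A: The calculation gives a C8-C4 distance of 1.92 Å at the transition state, against a C8-C4 distance of 1.49 Å at the product end of the path. On this distance, the blind forecast of 2.00 Å for C8-C4 at the transition state came out 0.08 Å too long, which counts as a hit.

B: And the bond that C4 gives up?

A: It starts from a C2-C4 distance of 1.47 Å at the reactant end of the path, and the calculation gives a C2-C4 distance of 1.93 Å at the transition state. On this distance, the forecast of 2.15 Å for C2-C4 came out 0.22 Å too long.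

B: Lengths are one measure. How far have the bonds come electronically?

A: A word on terms: by bond order is meant the Wiberg bond order in the IAO basis, by charge the IAO charge, at B3LYP-D3(BJ)/def2-SVP. By that count C8-C4 has made 47% of its change in bond order at the transition state, and C2-C4 has made 59% of its change in bond order. For the pair, the two forming and breaking bonds have made 53% of their change in bond order on average.

B: What does that say on the position of the saddle point?

A: On the position, the blind forecast that the transition state would be late does not hold: the saddle point is central.

B: Does the frame take part as well?

A: The calculation gives a bond order of 1.52 for C2-C1 at the transition state and a bond order of 0.99 for C8-C1. As for the course, the path runs in one stage.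

B: Now the energies. Counted how?

A: The convention is this: barriers are counted from the minimum at the reactant end of the path; unless something else is named they are given in electronic energy, in the gas phase, at ωB97M-V/def2-TZVP//B3LYP-D3(BJ)/def2-SVP. The calculation gives a 21.0 kcal/mol reaction energy in electronic energy between the minima at the two ends of the path at ωB97M-V/def2-TZVP//B3LYP-D3(BJ)/def2-SVP in the gas phase.

B: And how high is the climb?

A: The calculation gives a barrier in electronic energy above the minimum at the reactant end of the path at ωB97M-V/def2-TZVP//B3LYP-D3(BJ)/def2-SVP in the gas phase that comes to 56.3 kcal/mol. On the barrier, the blind forecast of 36.0 kcal/mol for the barrier in electronic energy above the minimum at the reactant end of the path at ωB97M-V/def2-TZVP//B3LYP-D3(BJ)/def2-SVP in the gas phase came out 20.3 kcal/mol too low.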